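Notes to self on one swapped group. The dipole is `CC(C)/[CH:2]=[S+:4]/[O-:6]`: the isopropyl group sits on C2, S4 is the middle atom and O6 is the other end. The ethyl partner is `[CH2:9]=[C:5](C)CC` and the methoxymethyl partner is `[CH2:9]=[C:5](C)COC`. Both alkenes carry a methylene end at C9. The labelled ethyl reaction is `CC(C)/[CH:2]=[S+:4]/[O-:6].CC[C:5](C)=[CH2:9]>>CC[C@:5]1(C)[C@H:2](C(C)C)[S:4][O:6][CH2:9]1`. C2-C5 forms and O6-C9 forms, and the ring that closes holds C2, S4, O6, C9 and C5, five atoms.

C5 keeps its methyl group in both members. The one change is the second group on C5: an ethyl group or a methoxymethyl group. The swap sits directly on an atom that gains a bond. In the methoxymethyl group an ether oxygen stands one carbon away from C5, and the ethyl group has a methyl carbon in that spot.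

From the structures alone one would expect a small effect at the reacting carbons, since neither group is conjugated with the alkene. The forecaster reasoned that the ether oxygen might offer a weak stabilising contact near S4 or C5. It expected the two barriers to be essentially the same, with the methoxymethyl member very slightly lower.

What follows is electronic energy at ωB97M-V/def2-TZVP on geometries from B3LYP-D3(BJ)/def2-SVP in the gas phase wherever nothing else is named, with each barrier counted from the separated molecules. The blind forecast that the two barriers would come out about the same does not hold: the barrier in electronic energy above the separated molecules at ωB97M-V/def2-TZVP//B3LYP-D3(BJ)/def2-SVP in the gas phase for the ethyl member, 24.1 kcal/mol, is higher than that for the methoxymethyl member, 21.8 kcal/mol. On the size of the gap, the blind forecast of 0.4 kcal/mol for the gap between the two barriers in electronic energy above the separated molecules at ωB97M-V/def2-TZVP//B3LYP-D3(BJ)/def2-SVP in the gas phase came out 1.9 kcal/mol too small. In the calculation, the barrier in electronic energy above the separated molecules at ωB97M-V/def2-TZVP//B3LYP-D3(BJ)/def2-SVP in the gas phase of the methoxymethyl member lies 2.3 kcal/mol below that of the ethyl member.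

Now to the two transition states. Each has its reacting atoms in a ring of five atoms, exo. Charges are IAO charges and bond orders are Wiberg bond orders in the IAO basis, at B3LYP-D3(BJ)/def2-SVP. The varied group stands on C5. The bond to ask about next is C2-C5, with O6-C9 at the other end of the dipole to set beside it. At the transition state of the ethyl member, C2-C5 and O6-C9 are about equally far along. At the transition state of the methoxymethyl member, O6-C9 and C2-C5 are about equally far along. For the place on the path, the transition state is early in both members. For the remaining quantities, the two members are about the same in the mean share of their change in bond order that the two forming bonds have made, the charge on C2, the charge on O6, the charge on C5, the charge on C9 and the synchronicity, all at the transition state.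

Next, the product end of the step: the reaction energy in electronic energy between the separate, relaxed molecules of the two sides at ωB97M-V/def2-TZVP//B3LYP-D3(BJ)/def2-SVP in the gas phase for the methoxymethyl member, -32.8 kcal/mol, is lower than that for the ethyl member, -31.3 kcal/mol. Another pair of barriers to keep in these notes: the barrier in electronic energy above the separated molecules at B3LYP-D3(BJ)/def2-SVP in the gas phase for the ethyl member, 12.5 kcal/mol, is higher than that for the methoxymethyl member, 9.4 kcal/mol.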